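Look first at what sits on the reacting atoms. Here is one molecule, `COC(=O)[N-:7][N+:2](C)=[CH2:1]`. C1 is a bare methylene end, double-bonded to N2. N2 carries a methyl group and a formal positive charge, and its neighbour N7 carries a formal negative charge and a methoxycarbonyl group. Here is the other molecule, `Fc1ccc([C:6]#[CH:9])cc1`. C6 bears the fluorophenyl ring, C9 bears only its hydrogen, and a triple bond joins the two.

Which atoms can meet? C1 and N7 have to find the two carbons of the triple bond, and there are two ways to pair them. You can read both off the drawn reactions. In `COC(=O)[N-:7][N+:2](C)=[CH2:1].Fc1ccc([C:6]#[CH:9])cc1>>COC(=O)[N:7]1[N:2](C)[CH2:1][CH:9]=[C:6]1c1ccc(F)cc1`, C1-C9 forms and N7-C6 forms, and the carbon with the ring ends up bonded to nitrogen: we call this the substituted carbon at nitrogen path. In `COC(=O)[N-:7][N+:2](C)=[CH2:1].Fc1ccc([C:6]#[CH:9])cc1>>COC(=O)[N:7]1[N:2](C)[CH2:1][C:6](c2ccc(F)cc2)=[CH:9]1`, C1-C6 forms and N7-C9 forms, and the carbon with the ring ends up bonded to carbon: this is the substituted carbon at carbon path. Both products hold a five-membered ring. On both paths C1-N2 drops to a single bond, and the carbon-carbon triple bond becomes a double bond.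

What would you guess with only these drawings in hand? The forecaster reasoned that the methyl group on N2 would push density toward C1. The forecaster mistakenly reasoned that the methoxycarbonyl group would make N7 the poorer donor, but even with that group N7 remains the nucleophilic end. It reasoned, again mistakenly, that the highest occupied orbital should therefore be concentrated on C1; in an azomethine imine like this, that orbital is largest on the end nitrogen, N7. The forecaster argued that the empty orbital of the triple bond should have its largest lobe on C9. From its mistaken premise about C1, it expected that matching the large lobes would pair C1 with C9. The forecaster thought that the fluorophenyl ring could then delocalize radical-like character on C6. It argued that on the other path C9 would carry that character with no help. The forecaster expected that the substituted carbon at nitrogen path would have the lower barrier.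

For the numbers that follow, energies are given in electronic energy at ωB97M-V/def2-TZVP//B3LYP-D3(BJ)/def2-SVP in the gas phase, unless something else is named, and a barrier is counted from the separated molecules. The blind forecast that the substituted carbon at nitrogen path would have the lower barrier does not hold: the barrier in electronic energy above the separated molecules at ωB97M-V/def2-TZVP//B3LYP-D3(BJ)/def2-SVP in the gas phase on the substituted carbon at carbon path, 7.4 kcal/mol, and that on the substituted carbon at nitrogen path, 6.6 kcal/mol, are about the same. Set against each other, the barrier in electronic energy above the separated molecules at ωB97M-V/def2-TZVP//B3LYP-D3(BJ)/def2-SVP in the gas phase of the substituted carbon at nitrogen path and that of the substituted carbon at carbon path lie 0.8 kcal/mol apart, which counts as about the same. The substituted carbon at nitrogen path and the substituted carbon at carbon path lie too close to name a winner.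

How far apart are the atoms at the saddle points? The path that joins C1 to C9 shows 2.16 Å for C1-C9 and 2.53 Å for N7-C6 at the transition state of the substituted carbon at nitrogen path. The path that joins C1 to C6 shows 2.37 Å for C1-C6 and 2.13 Å for N7-C9 at the transition state of the substituted carbon at carbon path.

Now the bond orders: the bond orders are of Wiberg's kind, in the IAO basis, at B3LYP-D3(BJ)/def2-SVP. How far have the two forming bonds come? The mean share of their change in bond order that the two forming bonds have made at the transition state of the substituted carbon at carbon path, 26%, and that at the transition state of the substituted carbon at nitrogen path, 24%, are about the same. Where does that place the saddle points? The transition state is early in both paths. Do the two forming bonds keep pace on each path? C1-C9 is further along than N7-C6 at the transition state of the substituted carbon at nitrogen path, while N7-C9 and C1-C6 are about equally far along at the transition state of the substituted carbon at carbon path. Put as one number, the synchronicity at the transition state of the substituted carbon at carbon path, 0.93, is larger than that at the transition state of the substituted carbon at nitrogen path, 0.62.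

The reaction energies come next: the reaction energy in electronic energy between the separate, relaxed molecules of the two sides at ωB97M-V/def2-TZVP//B3LYP-D3(BJ)/def2-SVP in the gas phase on the substituted carbon at carbon path, -67.2 kcal/mol, is lower than that on the substituted carbon at nitrogen path, -65.4 kcal/mol. And what do the barriers look like at the level of the geometry optimisation? The barrier in electronic energy above the separated molecules at B3LYP-D3(BJ)/def2-SVP in the gas phase on the substituted carbon at nitrogen path, 0.0 kcal/mol, is lower than that on the substituted carbon at carbon path, 2.3 kcal/mol.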